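`C[N:7]=[N+:4]=[N-:1].Fc1c(F)c(F)c([C:6]#[CH:3])c(F)c1F>>C[n:7]1[n:4][n:1][c:6](-c2c(F)c(F)c(F)c(F)c2F)[cH:3]1`

`C[N:7]=[N+:4]=[N-:1].Fc1cc(F)cc([C:6]#[CH:3])c1>>C[n:7]1[n:4][n:1][c:6](-c2cc(F)cc(F)c2)[cH:3]1`

Read from left to right, both reactions drawn here are of one class: each is a 1,3-dipolar cycloaddition of an azide to an alkyne.

One thing changes between the two drawings: the aryl ring on C6. In the pentafluorophenyl member all five free carbons of that ring carry fluorine. In the 3,5-difluorophenyl member two of them do, the pair flanking the position opposite the attachment point, and the other three carry hydrogen.

Everything else in the drawing is shared. The azide is methyl azide in both: a chain of three nitrogens, with N7 carrying the methyl group, N4 in the middle with the formal plus charge, and N1 at the end with the formal minus charge. The alkyne is a terminal one: C3 carries hydrogen, C6 carries the aryl ring, and a triple bond joins them.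

Two bonds form, the same two in both reactions: N7-C3 and N1-C6. None breaks. Note the pairing: the methyl-bearing nitrogen bonds to the hydrogen-bearing alkyne carbon, and the end nitrogen to the aryl-bearing one. C3-C6, N7-N4 and N4-N1 stay as ring bonds of the product.

The varied ring sits directly on a reacting atom: C6 is the atom that takes the new bond to N1.

Each product is a triazole, a five-membered ring of N7, N4, N1, C6 and C3, with the methyl group on N7, the aryl ring on C6 and hydrogen on C3.

Either member's barrier starts from the separated molecules; gaps of 1.0 kcal/mol or less are left uncalled; all barriers here are electronic energies in the gas phase; one set of geometries, from B3LYP-D3(BJ)/def2-SVP, serves both levels.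

At B3LYP-D3(BJ)/def2-SVP, the pentafluorophenyl member has a barrier of 13.5 kcal/mol and the 3,5-difluorophenyl member one of 14.5 kcal/mol; the gap, 1.0 kcal/mol, is too close to call.

For the pentafluorophenyl member the barrier at ωB97M-V/def2-TZVP is 18.7 kcal/mol, for the 3,5-difluorophenyl member it is 19.9 kcal/mol; between the two lies a gap of 1.2 kcal/mol, the pentafluorophenyl member being the lower.

From B3LYP-D3(BJ)/def2-SVP to ωB97M-V/def2-TZVP the pentafluorophenyl member's barrier moves by +5.2 kcal/mol and the 3,5-difluorophenyl member's by +5.4 kcal/mol; the gap, the 3,5-difluorophenyl member's barrier less the pentafluorophenyl member's, goes from +1.0 kcal/mol to +1.2 kcal/mol: a move of 0.2 kcal/mol.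

With 420 pairs of 327 reactions of this class counted, a single barrier moves by a median of 6.0 kcal/mol, the gap of a pair by a median of 0.4 kcal/mol, signs left aside; eight of ten gaps keep within 0.7 kcal/mol; of the 226 pairs whose gap is called at B3LYP-D3(BJ)/def2-SVP, the order is kept at ωB97M-V/def2-TZVP by 192, turned round by 1 and too close to call for 33; this pair is among those counted.

Should a further pair of this class come up, the gap at B3LYP-D3(BJ)/def2-SVP stands for the gap at ωB97M-V/def2-TZVP, give or take 0.7 kcal/mol in eight cases of ten; a single barrier is another matter: its median move, 6.0 kcal/mol, is at least twice the gap's, 0.4 kcal/mol; these numbers are on the change of level alone, not on how true either level is.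

With 0.2 kcal/mol, the move of this pair's gap lies within the 0.7 kcal/mol that eight of ten keep; and an order that cannot be called at B3LYP-D3(BJ)/def2-SVP is called at ωB97M-V/def2-TZVP: the lower barrier is the pentafluorophenyl member's.

How often such an estimate holds was counted on some computed cases of the class; for further cases it may hold less often.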